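Two ethyl groups sit on a carbon that is about to take a hydrogen from boron: what changes in that step when both become 1,3-dioxolan-2-yl groups?

Start with the ethyl member as drawn: `CC[C:8](CC)=[N+:9](C)[BH3-:7]>>CC[CH:8](CC)[N:9](C)[BH2:7]`. Read it atom by atom. H7 begins on boron, B7, and ends on carbon, C8. You can see that H7-C8 forms and B7-H7 breaks, and that C8-N9, drawn double on the left, drops to a single bond. Now look at the partner, `C[N+:9]([BH3-:7])=[C:8](C1OCCO1)C1OCCO1`. The boron, the nitrogen and its methyl group stand as they did. Only the two groups on C8 differ, and each new group is a five-membered ring with two oxygens, joined to C8 through the ring carbon between those oxygens. Where does the change sit, then? Directly on C8, an atom that gains a bond in this step.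

That leaves three open questions. What happens to the barrier? What do the two transition states look like? And where does each step end?

Take the barrier. The setting, unless another is named: electronic energy, ωB97M-V/def2-TZVP//B3LYP-D3(BJ)/def2-SVP, the gas phase, with a barrier measured from the reactant at its lowest located minimum. In the calculation, from the ethyl member to the 1,3-dioxolan-2-yl member the barrier in electronic energy above the reactant at its lowest located minimum at ωB97M-V/def2-TZVP//B3LYP-D3(BJ)/def2-SVP in the gas phase goes down by 1.9 kcal/mol, from 25.8 kcal/mol to 23.9 kcal/mol.

Now the transition states. You need one convention before we talk about how far a bond has come: the bond orders are of Wiberg's kind, in the IAO basis, at B3LYP-D3(BJ)/def2-SVP. Where do these saddle points stand on the path? The transition state is early in both members.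

The groups were changed on C8. The bond to ask about next is the one arriving at that atom. How far is H7 from C8 at the saddle point? H7-C8 at the transition state of the 1,3-dioxolan-2-yl member, 1.98 Å, is longer than that bond at the transition state of the ethyl member, 1.92 Å.

Then go to the other end of the moving hydrogen, and keep both of its distances in view. The ethyl member shows lengths of 1.92 Å for H7-C8 and 1.26 Å for B7-H7 at the transition state of the ethyl member. The 1,3-dioxolan-2-yl member shows lengths of 1.98 Å for H7-C8 and 1.26 Å for B7-H7 at the transition state of the 1,3-dioxolan-2-yl member. What about the progress of each bond? The two members are about the same in the B7-H7 distance, the share of its change in bond order that H7-C8 has made and the share of its change in bond order that B7-H7 has made, all at the transition state.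

Follow the path on to its end, where H7 is settled on C8. Where does each member arrive? The reaction energy in electronic energy between the reactant and the product, each at its lowest located minimum at ωB97M-V/def2-TZVP//B3LYP-D3(BJ)/def2-SVP in the gas phase for the 1,3-dioxolan-2-yl member, -33.4 kcal/mol, is lower than that for the ethyl member, -25.3 kcal/mol.

And how far does the effect on the barrier hang on the method? Judge that for yourself: the barrier in electronic energy above the reactant at its lowest located minimum at B3LYP-D3(BJ)/def2-SVP in the gas phase for the 1,3-dioxolan-2-yl member, 24.9 kcal/mol, is lower than that for the ethyl member, 27.7 kcal/mol.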